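Can you walk me through how this azide and this alkene turn into a ring, following the path from start to finish?

Gladly. Here is the reaction as drawn, `COC(=O)[N:1]=[N+:8]=[N-:6].CCC[C:4](C)=[CH2:5]>>CCC[C@@:4]1(C)[N:6]=[N:8][N:1](C(=O)OC)[CH2:5]1`, and the bonds that have to be made are N1-C5 and N6-C4. Both of these are new bonds, and each joins a nitrogen of the azide to a carbon of the alkene. Among the bonds already present, N1-N8 drops to a single bond, and C5-C4 drops to a single bond as well. Now read the drawing atom by atom. The three nitrogens N1, N8 and N6 stand in a row, and N1 carries the ester group while N6 is the free end of the chain. On the other side, C5 is the methylene end of the alkene, and C4 carries a methyl group and a propyl chain. With N1-C5 and N6-C4 in place, the atoms C4, N6, N8, N1 and C5 are closed into a ring of five atoms. The ester group stays on N1, and the methyl group and the propyl chain stay on C4. The ring as drawn holds one double bond, N8-N6.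

The step drawn here, read from left to right, is a 1,3-dipolar cycloaddition of an azide to an alkene.

Two conventions come in here. Unless something else is named, an energy here is an electronic energy at B3LYP-D3(BJ)/def2-SVP in the gas phase and a barrier is counted from the complex of the two partners. By bond order is meant the Wiberg bond order in the IAO basis.

Now take the atom pairs N1 with C5 and N6 with C4, and look at how far apart they stand. Once 4% of the stretch of the path in which the bonds change lies behind, the electronic energy at B3LYP-D3(BJ)/def2-SVP in the gas phase has come to 13.1 kcal/mol above the complex of the two partners; N1-C5 measures 2.49 Å (bond order 0.06), N6-C4 measures 2.67 Å (0.05).

Where does the transition state lie? The transition state comes at 44% of the stretch of the path in which the bonds change.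

How high is the barrier there? The calculation gives a barrier that comes to 20.0 kcal/mol above the complex of the two partners, in electronic energy at B3LYP-D3(BJ)/def2-SVP in the gas phase. Beside it stands a barrier that comes to 25.9 kcal/mol above the complex of the two partners, in electronic energy at ωB97M-V/def2-TZVP//B3LYP-D3(BJ)/def2-SVP in the gas phase.

And how far have the two forming bonds come at the transition state? At the transition state the two forming bonds stand, on average, at 33% of their change in bond order; under 40% counts as early and over 60% as late, so it is early; the per cent of the stretch measures something else, the place on the way. The path runs in one stage.

Turn now again to N1-C5 and N6-C4, the two bonds that close the ring. Once 50% of the stretch of the path in which the bonds change lies behind, the electronic energy at B3LYP-D3(BJ)/def2-SVP in the gas phase has come to 19.7 kcal/mol above the complex of the two partners; N1-C5 measures 2.12 Å (bond order 0.37), N6-C4 measures 2.09 Å (0.41). The point at 50% of that stretch is not the path's end: its energy stands 42.5 kcal/mol above the minimum at the product end of the path. For the whole step the calculation finds a reaction energy of -22.8 kcal/mol between the minima at the two ends of the path, in electronic energy at B3LYP-D3(BJ)/def2-SVP in the gas phase.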